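Look at the reactant with me, `C1O[CH:4]=[N:2][C@H:3]2C[C@@H:8]12`, and read off what sits around the reacting atoms. C4 is an imine carbon: it carries one hydrogen, is double-bonded to N2 and is single-bonded to the ring oxygen. N2 is joined on its other side to C3. C3 and C8 share a methylene carbon, so these three carbons make up a cyclopropane. C8 also carries the methylene group that leads on to the oxygen. Count the ring through that methylene, the oxygen, C4, N2, C3 and C8 and you find six atoms, fused to the cyclopropane.

Now the product, `C1O[C@H:4]2[N:2]=[CH:3]C[C@@H:8]12`. What must happen? C8-C4 forms and C8-C3 breaks. The bond N2-C3 rises to a double bond, and C4-N2 drops to a single bond. C8 moves from one end of the chain C3, N2, C4 to the other end, and the four reacting atoms make up a ring of four atoms at the transition state.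

What would one expect from the structures alone? The forecaster reasoned that the neighbouring imine should help the cleavage at C3, taking up the electrons of the stretching bond. It thought that C8 could swing over to C4 only once it was essentially free of C3, so the cleavage was expected to run ahead of the closure. From that the forecaster pictured a path in two stages over a single saddle, cleavage with reorganisation of the double bond and then closure. The forecaster judged the product to be much the costlier structure, so the transition state should lie late. The forecaster argued that breaking a carbon-carbon single bond with little help should cost a great deal, and its guessed barrier was set accordingly.

Now walk the path. Two conventions before any number: what follows is electronic energy at B3LYP-D3(BJ)/def2-SVP in the gas phase wherever nothing else is named, with each barrier counted from the minimum at the reactant end of the path, and bond orders are Wiberg bond orders in the IAO basis and charges are IAO charges.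

Where is the top, and where do C8 and its two partners stand there? In the calculation, 50% into the stretch of the path in which the bonds change, the electronic energy at B3LYP-D3(BJ)/def2-SVP in the gas phase stands at 89.9 kcal/mol above the minimum at the reactant end of the path; C8-C4 is 2.05 Å long (bond order 0.34), C8-C3 is 1.94 Å long (0.46). On the location, the transition state comes at 50% of the stretch of the path in which the bonds change, and the blind forecast that the transition state would be late does not hold: judged by how far the bond changes have come, the transition state is central.

How high is that? The climb comes out as an 89.9 kcal/mol barrier in electronic energy above the minimum at the reactant end of the path at B3LYP-D3(BJ)/def2-SVP in the gas phase. The second level on the same geometry yields an 87.2 kcal/mol barrier in electronic energy above the minimum at the reactant end of the path at ωB97M-V/def2-TZVP//B3LYP-D3(BJ)/def2-SVP in the gas phase. Set against the computed height, the blind forecast of 56.0 kcal/mol for the barrier in electronic energy above the minimum at the reactant end of the path at B3LYP-D3(BJ)/def2-SVP in the gas phase was 33.9 kcal/mol too low.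

What about the sequence of the two carbon-carbon bonds? C8-C3 is half changed at 49% of the stretch of the path in which the bonds change, and C8-C4 is half changed at 61% of that stretch. The blind forecast that C8-C3 would change before C8-C4 along the path has the numbers leaning in its favour: they put C8-C3 ahead, though not by enough on every measure for a firm call. As to the form of the path, the forecast that the path would run in two stages does not hold: the path runs in one stage.

Finally, move on past the top to the product end of the stretch and look again at the two distances from C8. There, 97% into the stretch of the path in which the bonds change, the electronic energy at B3LYP-D3(BJ)/def2-SVP in the gas phase stands at 47.2 kcal/mol above the minimum at the reactant end of the path; C8-C4 is 1.72 Å long (bond order 0.87), C8-C3 is 2.19 Å long (0.03).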